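Start with what the drawing shows. The 3-furyl member is `[CH:8]1=[CH:6][C@H:2](c2ccoc2)[N:9]=[N:5][CH2:4]1`, and the oxazol-2-yl member is `[CH:8]1=[CH:6][C@H:2](c2ncco2)[N:9]=[N:5][CH2:4]1`. Each is a six-membered ring holding one carbon-carbon double bond and one nitrogen-nitrogen double bond, and the two differ only in the group on C2. That group sits directly on a reacting atom: C2 loses its bond to N9. C4, the methylene end, carries two hydrogens and no group, and it loses its bond to N5. C6 and C8 are the two carbons of the ring double bond. For the 3-furyl member the labelled reaction is `c1cc([C@H:2]2[CH:6]=[CH:8][CH2:4][N:5]=[N:9]2)co1>>c1cc(/[CH:2]=[CH:6]/[CH:8]=[CH2:4])co1.[N:9]#[N:5]`. C2-N9 and C4-N5 break, dinitrogen leaves, and a diene remains that carries the group at C2. C2-C6 and C8-C4 rise to double bonds and N5-N9 rises to a triple bond, while C6-C8 drops to a single bond.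

What can a change at C2 do to the barrier? Before any number, the structures allow only an expectation. The forecaster reasoned that the group would feel the new double bond forming at C2. It expected the 3-furyl group to offer weak conjugation from its beta position. It expected the oxazol-2-yl group to couple strongly through the carbon between its two ring heteroatoms. It reasoned that this group would accept density from the opening ring as the double bond to C2 grew. The forecaster concluded that the oxazol-2-yl member would have the lower barrier, and it guessed a figure for the gap.

Unless something else is named, an energy here is an electronic energy at ωB97M-V/def2-TZVP on geometries from B3LYP-D3(BJ)/def2-SVP in the gas phase, and a barrier is counted from the reactant at its lowest located minimum. The blind forecast that the oxazol-2-yl member would have the lower barrier holds: the barrier in electronic energy above the reactant at its lowest located minimum at ωB97M-V/def2-TZVP//B3LYP-D3(BJ)/def2-SVP in the gas phase for the oxazol-2-yl member, 8.2 kcal/mol, is lower than that for the 3-furyl member, 9.3 kcal/mol. On the size of the difference, the blind forecast of 1.5 kcal/mol for the gap by which the oxazol-2-yl member would lie below the other, both barriers taken in electronic energy above the reactant at its lowest located minimum at ωB97M-V/def2-TZVP//B3LYP-D3(BJ)/def2-SVP in the gas phase, came out 0.4 kcal/mol too large, which counts as a hit. Stated from one member to the other, the barrier in electronic energy above the reactant at its lowest located minimum at ωB97M-V/def2-TZVP//B3LYP-D3(BJ)/def2-SVP in the gas phase of the oxazol-2-yl member lies 1.1 kcal/mol below that of the 3-furyl member.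

Two barriers leave open what happens at each saddle point, and that has to be examined separately. The charges are IAO charges and the bond orders are of Wiberg's kind, in the IAO basis, at B3LYP-D3(BJ)/def2-SVP. The change sits on C2. The atom to ask about next is C2 itself. In the calculation, the charge on C2 at the transition state of the 3-furyl member, -0.09 e, is more positive than that at the transition state of the oxazol-2-yl member, -0.12 e.

What about the two breaking bonds, C2-N9 and C4-N5, and the other atoms that carry them? The two members are about the same in the mean share of their change in bond order that the two breaking bonds have made, the charge on C4, the charge on N5 and the charge on N9, all at the transition state. How evenly do those two bonds change? The calculation finds that the synchronicity at the transition state of the oxazol-2-yl member, 0.72, is smaller than that at the transition state of the 3-furyl member, 0.78. And where on the path does the saddle point lie? Computed for the pair, the transition state is early in both members.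

What remains is where the step ends. At the end of the step, the reaction energy in electronic energy between the separate, relaxed molecules of the two sides at ωB97M-V/def2-TZVP//B3LYP-D3(BJ)/def2-SVP in the gas phase for the 3-furyl member, -42.2 kcal/mol, and that for the oxazol-2-yl member, -43.0 kcal/mol, are about the same.

One last question is what the two barriers look like with the method that produced the geometries. The barrier in electronic energy above the reactant at its lowest located minimum at B3LYP-D3(BJ)/def2-SVP in the gas phase for the 3-furyl member, 5.8 kcal/mol, is higher than that for the oxazol-2-yl member, 4.7 kcal/mol.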